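Put yourself in the forecaster's seat. What could it see? It had the drawn structures, the labels and the list of bonds that change. It had no length, no energy and no charge from the calculation. Here is the step as it was drawn: `C[C@@H:3]1[CH:7]=[C:1](Br)[CH2:6][C:5]1=[O:9]>>C/[CH:3]=[CH:7]/[C:1](Br)=[CH2:6].[C-:5]#[O+:9]`. As drawn, from left to right, this step is a cheletropic loss of carbon monoxide from a cyclic ketone to a diene.

Read the starting molecule with me. The reactant `C[C@@H:3]1[CH:7]=[C:1](Br)[CH2:6][C:5]1=[O:9]` is a cyclic ketone with a five-membered ring. C5 carries the oxygen O9 and is bonded to C3 and C6. C3 bears the methyl group and is bonded to C7. C7 is double-bonded to C1, C1 bears the bromine, and C1 is bonded to C6.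

What has to change? C3-C5 and C6-C5 break. C3-C7 rises to a double bond, C1-C6 rises to a double bond, C5-O9 rises to a triple bond, and C7-C1 drops to a single bond. That leaves the diene `C=C(Br)/C=C/C` and carbon monoxide, `[C-]#[O+]`.

What would you guess from that alone? The forecaster reasoned that two strong carbon-carbon single bonds would have to stretch before the diene and the carbon monoxide could develop. It thought that the methyl group on C3 would stabilize partial positive or radical character there as C3-C5 weakened. The forecaster concluded that this would lower the barrier somewhat and that C3-C5 would stretch further than C6-C5. It pictured a transition state roughly midway between ring and fragments. The forecaster guessed one figure for the barrier and one distance for each breaking bond.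

Now open the calculation. The path runs in one stage. Where do the two breaking bonds stand? Start with C3-C5, which has C3-C5 at 1.54 Å at the reactant end of the path and C3-C5 at 2.14 Å at the transition state. The forecast of 2.25 Å for C3-C5 came out 0.11 Å too long, which counts as a hit. Turn to C6-C5, which has C6-C5 at 1.54 Å at the reactant end of the path and C6-C5 at 2.10 Å at the transition state. The forecast of 2.05 Å for C6-C5 came out 0.05 Å too short, which counts as a hit. C6-C5 at the transition state, 2.10 Å, is shorter than C3-C5, 2.14 Å.

What motion carries the molecule across? The optimised structure has a single imaginary frequency of 487i cm-1. In that motion, C3-C5 makes up 42% of the stretching of the two breaking bonds in the imaginary mode, and C6-C5 makes up 58% of the stretching of the two breaking bonds in the imaginary mode.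

How far have the bonds come? Charges are IAO charges and bond orders are Wiberg bond orders in the IAO basis. The calculation shows C3-C5 with a bond order of 0.39 at the transition state and C6-C5 with a bond order of 0.42. C3-C5 has covered 59% of the way to its product bond order, and C6-C5 has covered 56% of the way to its product bond order. On average the two breaking bonds stand at 57% of their change in bond order. The blind forecast that the transition state would be central holds: this is a central transition state. C3-C5 and C6-C5 are about equally far along at the transition state, with a synchronicity of 0.98 at the transition state.

Look at the rest of the skeleton too. The computed values are C3-C7 with a bond order of 1.39 at the transition state, C1-C6 with a bond order of 1.39 and C7-C1 with a bond order of 1.42. The departing fragment has C5-O9 with a bond order of 2.26. Its carbon carries 0.39 e on C5 at the reactant end of the path and 0.21 e on C5 at the transition state.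

That brings you to the energy. Unless something else is named, an energy here is an electronic energy with zero-point energy at B3LYP-D3(BJ)/def2-SVP in the gas phase, and a barrier is counted from the reactant at its lowest located minimum. For the overall step, the calculation has a reaction energy in electronic energy with zero-point energy between the separate, relaxed molecules of the two sides at B3LYP-D3(BJ)/def2-SVP in the gas phase that comes to 22.5 kcal/mol.

Does the medium matter for the climb? Going from the gas phase to a conductor-like polarizable continuum model of toluene at B3LYP-D3(BJ)/def2-SVP, in electronic energy, moves the barrier, counted from the reactant at its lowest located minimum, by 0.9 kcal/mol, which counts as about the same. Going from the gas phase to the SMD (solvation model based on density) continuum model of toluene at B3LYP-D3(BJ)/def2-SVP, in electronic energy, raises the barrier, counted from the reactant at its lowest located minimum, by 2.5 kcal/mol. Going from the gas phase to a conductor-like polarizable continuum model of acetonitrile at B3LYP-D3(BJ)/def2-SVP, in electronic energy, raises the barrier, counted from the reactant at its lowest located minimum, by 1.5 kcal/mol. Going from the gas phase to the SMD (solvation model based on density) continuum model of acetonitrile at B3LYP-D3(BJ)/def2-SVP, in electronic energy, raises the barrier, counted from the reactant at its lowest located minimum, by 3.1 kcal/mol.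

And how high is the climb? One method gives a barrier in electronic energy with zero-point energy above the reactant at its lowest located minimum at PBE0-D3(BJ)/def2-SVP//B3LYP-D3(BJ)/def2-SVP in the gas phase that comes to 55.7 kcal/mol. A second gives a barrier in electronic energy with zero-point energy above the reactant at its lowest located minimum at M06-2X/def2-TZVP//B3LYP-D3(BJ)/def2-SVP in the gas phase that comes to 49.2 kcal/mol. A third gives a barrier in electronic energy with zero-point energy above the reactant at its lowest located minimum at B3LYP/6-31G(d)//B3LYP-D3(BJ)/def2-SVP in the gas phase that comes to 47.5 kcal/mol. The method behind the structures themselves gives a barrier in electronic energy with zero-point energy above the reactant at its lowest located minimum at B3LYP-D3(BJ)/def2-SVP in the gas phase that comes to 48.8 kcal/mol. The blind forecast of 44.0 kcal/mol for the barrier in electronic energy with zero-point energy above the reactant at its lowest located minimum at B3LYP-D3(BJ)/def2-SVP in the gas phase came out 4.8 kcal/mol too low.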